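Start with the ring. `CC[C@:8]1(F)[CH:1]=[CH:3][C:7]1=O` is a cyclobutenone, and the ring holds four carbons: C1, C3, C7 and C8. C8 carries the ethyl group and the fluorine, so it has four different neighbours and is a stereocentre as drawn. On one side of it stands C7, the carbonyl carbon. On the other side stands C1, which bears a hydrogen and is joined by the ring double bond to C3, which bears a hydrogen too. The ethyl group and the fluorine both sit on that one saturated ring carbon, directly bonded to the carbonyl carbon.

The whole change as drawn is `CC[C@:8]1(F)[CH:1]=[CH:3][C:7]1=O>>CC/[C:8](F)=[CH:1]\[CH:3]=[C:7]=O`. Reading across the arrow, C7 and C8 are bonded on the left and apart on the right, so C7-C8 breaks and the ring is gone. The product is an open chain and an isomer of the starting material. One bond breaks and none forms. C7 keeps its oxygen and now stands between that oxygen and C3, with a double bond to each, which makes this end of the chain a ketene. C7-C3 rises to a double bond. C3-C1 drops to a single bond, and C1-C8 rises to a double bond, so the alkene has shifted along the chain. C8 now has three neighbours, the ethyl group, the fluorine and C1, and the stereocentre has disappeared. As drawn, the ethyl group stands on the same side of C1-C8 as C3, and the fluorine stands on the other side. The ethyl group, the fluorine and the oxygen stay attached throughout. How high is the barrier to this opening?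

Energies are electronic, at B3LYP-D3(BJ)/def2-SVP; the barrier is counted from the minimum at the reactant end of the path; each number in a solvent rests on single points at the gas-phase geometries and is set against the gas phase; 0.5 kcal/mol or less counts as about the same. The calculation finds a barrier of 24.7 kcal/mol in the gas phase for this ring opening. In acetonitrile the conductor-like model raises the barrier by 1.7 kcal/mol and SMD raises it by 2.1 kcal/mol. In toluene the conductor-like model raises the barrier by 0.9 kcal/mol and SMD raises it by 1.2 kcal/mol. In the conductor-like model the barrier comes out 0.8 kcal/mol higher in acetonitrile than in toluene. Charges are IAO charges. The labelled atoms are the four ring carbons of the drawn starting material, C1, C3, C7 and C8: C7-C8 breaks, C7-C3 and C1-C8 each rise to a double bond, and C3-C1 drops to a single bond. The labelled atoms bear about as much charge, whatever its sign, at the transition state as at the reactant end of the path. In every 100 steps computed alike whose labelled atoms bear about as much charge, signs aside, at the transition state, acetonitrile in the conductor-like model lowers the barrier in 54, raises it in 13 and leaves it about the same in 33: this step belongs to the 13 with the higher barrier; in SMD acetonitrile raises this step's barrier.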